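A: Start with the groups in the drawing: `C[C:6](=[O:3])/[CH:5]=[CH:7]\[O:4][C:9](=O)c1ccco1>>C/[C:6]([O:3][C:9](=O)c1ccco1)=[CH:5]/[CH:7]=[O:4]`. On the left, C9 carries the furan ring and a carbonyl oxygen and sits on O4. O4 stands on C7, C7 is double-bonded to C5, and C5 is joined to C6, which bears the methyl group and the ketone oxygen O3.

B: Which bonds have to change?

A: O3-C9 forms and O4-C9 breaks. C6-C5 rises to a double bond and C5-C7 drops to a single bond. C7-O4 rises to a double bond and O3-C6 drops to a single bond.

B: As drawn, from left to right, this step is a 1,5-shift of an acyl group between the two oxygens of an enol ester of a 1,3-dicarbonyl compound. What would one expect of the climb, from the structures alone?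

A: The forecaster pictured C9 becoming tetrahedral with O3 and O4 both partly bonded to it. It reasoned that the furan ring should stabilize positive charge at C9. It argued that the push of O4 through the chain should make O3 a reasonable nucleophile. It reasoned that forming the tetrahedral carbon and moving charge along the chain should still cost energy.

B: And the balance between the two ends?

A: The forecaster reasoned that the ketone carbonyl of the reactant should be worth more than the aldehyde carbonyl of the product. It reasoned that the trisubstituted alkene of the product should compensate in part. It concluded that the step should be close to thermoneutral and slightly uphill.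

B: How high does the calculation go?

A: Energies are given in electronic energy at ωB97M-V/def2-TZVP//B3LYP-D3(BJ)/def2-SVP in the gas phase, unless something else is named, and a barrier is counted from the reactant at its lowest located minimum. The calculation arrives at a barrier of 20.8 kcal/mol in electronic energy above the reactant at its lowest located minimum at ωB97M-V/def2-TZVP//B3LYP-D3(BJ)/def2-SVP in the gas phase. As to the height of the saddle point, the blind forecast of 27.0 kcal/mol for the barrier in electronic energy above the reactant at its lowest located minimum at ωB97M-V/def2-TZVP//B3LYP-D3(BJ)/def2-SVP in the gas phase lies 6.2 kcal/mol over the calculated value.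

B: From where else can the count start?

A: The minimum at the reactant end of the path is a starting point of its own. That start carries a barrier of 16.7 kcal/mol in electronic energy above the minimum at the reactant end of the path at ωB97M-V/def2-TZVP//B3LYP-D3(BJ)/def2-SVP in the gas phase.

B: Keep the geometries and change the level?

A: The barrier in electronic energy above the reactant at its lowest located minimum in the gas phase, always with the saddle point and the minima on both sides as optimised at B3LYP-D3(BJ)/def2-SVP, comes to 19.6 kcal/mol at B3LYP-D3(BJ)/def2-SVP, 23.3 kcal/mol at M06-2X/6-311+G(d,p), 23.5 kcal/mol at M06-2X/6-31G(d), 22.0 kcal/mol at ωB97X-D/6-311+G(d,p) and 20.8 kcal/mol at ωB97M-V/def2-TZVP.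

B: And each against the level of the geometry?

A: Set against B3LYP-D3(BJ)/def2-SVP, M06-2X/6-311+G(d,p)//B3LYP-D3(BJ)/def2-SVP raises the barrier, counted from the reactant at its lowest located minimum, by 3.7 kcal/mol, both in electronic energy in the gas phase. Next, set against B3LYP-D3(BJ)/def2-SVP, M06-2X/6-31G(d)//B3LYP-D3(BJ)/def2-SVP raises the barrier, counted from the reactant at its lowest located minimum, by 3.9 kcal/mol, both in electronic energy in the gas phase. Then, set against B3LYP-D3(BJ)/def2-SVP, ωB97X-D/6-311+G(d,p)//B3LYP-D3(BJ)/def2-SVP raises the barrier, counted from the reactant at its lowest located minimum, by 2.4 kcal/mol, both in electronic energy in the gas phase.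

B: What does a continuum do?

A: For the first solvent, going from the gas phase to a conductor-like polarizable continuum model of acetonitrile at B3LYP-D3(BJ)/def2-SVP, in electronic energy, moves the barrier, counted from the reactant at its lowest located minimum, by 0.1 kcal/mol, which counts as about the same. Beside it, going from the gas phase to the SMD (solvation model based on density) continuum model of acetonitrile at B3LYP-D3(BJ)/def2-SVP, in electronic energy, moves the barrier, counted from the reactant at its lowest located minimum, by 0.7 kcal/mol, which counts as about the same. For the second solvent, going from the gas phase to a conductor-like polarizable continuum model of toluene at B3LYP-D3(BJ)/def2-SVP, in electronic energy, moves the barrier, counted from the reactant at its lowest located minimum, by 0.1 kcal/mol, which counts as about the same. Beside that, going from the gas phase to the SMD (solvation model based on density) continuum model of toluene at B3LYP-D3(BJ)/def2-SVP, in electronic energy, moves the barrier, counted from the reactant at its lowest located minimum, by 0.3 kcal/mol, which counts as about the same.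

B: Where does the step lead?

A: The step ends in a 0.4 kcal/mol reaction energy in electronic energy between the minima at the two ends of the path at ωB97M-V/def2-TZVP//B3LYP-D3(BJ)/def2-SVP in the gas phase. The path also carries a -0.3 kcal/mol reaction energy in electronic energy between the minima at the two ends of the path at B3LYP-D3(BJ)/def2-SVP in the gas phase. The two sides show a 3.5 kcal/mol reaction energy in electronic energy between the separate, relaxed molecules of the two sides at ωB97M-V/def2-TZVP//B3LYP-D3(BJ)/def2-SVP in the gas phase. The blind forecast of 2.0 kcal/mol for the reaction energy in electronic energy between the separate, relaxed molecules of the two sides at ωB97M-V/def2-TZVP//B3LYP-D3(BJ)/def2-SVP in the gas phase lies 1.5 kcal/mol under the calculated value and counts as a hit.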